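The drawing in front of the forecaster was `CC[C:3](=O)[O:4]/[CH:7]=[N:6]/c1ccc(F)cc1>>CC[C:3](=O)[N:6](c1ccc(F)cc1)[CH:7]=[O:4]`.

The forecaster pictured an acyl group moving from oxygen to nitrogen within one molecule. As drawn, from left to right, this step is a Mumm rearrangement.

What can be read off the structures? C3 is the carbonyl carbon of the propanoyl group and is bound to O4. O4 is bound to C7, C7 is double-bonded to N6, and N6 carries the fluorophenyl ring. Across the step N6-C3 forms and O4-C3 breaks. C7-O4 rises to a double bond and C7-N6 drops to a single bond.

How willing should the two ends be? The forecaster judged the nitrogen to be a nucleophile of middling strength. It expected the para fluorine to have a small net effect. The forecaster judged C3 to be a reasonably good electrophile. It reasoned that O4 would be a fairly good leaving atom as electrons shifted into the forming formyl group.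

How long should the two partial bonds be? The forecaster pictured C3 bridged between the departing O4 and the incoming N6. It reasoned that geometric constraints would force both partial bonds to be long and of comparable length.

Where should the saddle point sit on the path? The forecaster judged the product to be favoured and expected this to pull the transition state toward the reactant side. It concluded that the constraints should outweigh that pull and that the transition state would be central.

How high should the barrier be? The forecaster argued that the bridged carbon would lose conjugation and that this should cost energy. It reasoned that the closeness of the two ends and the polarised carbonyl would keep that cost in check.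

Now the calculation. The saddle point carries a single imaginary frequency of 334i cm-1. Of the stretching of the two forming and breaking bonds in the imaginary mode, N6-C3 makes up 37%, and of the stretching of the two forming and breaking bonds in the imaginary mode, O4-C3 makes up 63%.

Take the incoming nitrogen. The product carries N6-C3 measuring 1.43 Å at the product end of the path. Next comes N6-C3 measuring 1.94 Å at the transition state. The forecast of 1.85 Å for N6-C3 proved 0.09 Å too short, which counts as a hit.

The departing oxygen is the other half of the question. The reactant holds O4-C3 measuring 1.41 Å at the reactant end of the path. Next stands O4-C3 measuring 1.84 Å at the transition state. The forecast of 1.85 Å for O4-C3 proved 0.01 Å too long, which counts as a hit.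

How far has each bond come at the saddle point? By bond order is meant the Wiberg bond order in the IAO basis, by charge the IAO charge, at B3LYP-D3(BJ)/def2-SVP. The two bonds on the move show an N6-C3 bond order of 0.39 at the transition state and an O4-C3 bond order of 0.42. The two bonds around C7 show a C7-O4 bond order of 1.38 and a C7-N6 bond order of 1.52. N6-C3 has covered 37% of the way to its product bond order, and O4-C3 has covered 55% of the way to its product bond order. On average the two forming and breaking bonds stand at 46% of their change in bond order. The blind forecast that the transition state would be central holds: the saddle point is central.

What of the two atoms that trade C3 between them? The oxygen holds a charge of -0.32 e on O4 at the reactant end of the path, then a charge of -0.42 e on O4 at the transition state. The nitrogen holds a charge of -0.32 e on N6 at the reactant end of the path, then a charge of -0.28 e on N6 at the transition state.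

That leaves the energy. Unless something else is named, barriers are counted from the minimum at the reactant end of the path and given in electronic energy, in the gas phase, at ωB97M-V/def2-TZVP//B3LYP-D3(BJ)/def2-SVP. The step as a whole comes out at a reaction energy of -14.8 kcal/mol in electronic energy between the minima at the two ends of the path at ωB97M-V/def2-TZVP//B3LYP-D3(BJ)/def2-SVP in the gas phase.

Does a surrounding medium move the climb? Going from the gas phase to the SMD (solvation model based on density) continuum model of acetonitrile at B3LYP-D3(BJ)/def2-SVP, in electronic energy, moves the barrier, counted from the reactant at its lowest located minimum, by 1.0 kcal/mol: the two values count as about the same. Going from the gas phase to the SMD (solvation model based on density) continuum model of toluene at B3LYP-D3(BJ)/def2-SVP, in electronic energy, lowers the barrier, counted from the reactant at its lowest located minimum, by 1.1 kcal/mol.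

Last, the height of the climb itself. With the saddle point and the minima on both sides kept as optimised at B3LYP-D3(BJ)/def2-SVP, the barrier in electronic energy above the minimum at the reactant end of the path in the gas phase comes to 17.7 kcal/mol at B3LYP-D3(BJ)/def2-SVP, 18.5 kcal/mol at B3LYP/6-31G(d), 21.8 kcal/mol at M06-2X/6-311+G(d,p), 20.2 kcal/mol at ωB97X-D/def2-SVP and 20.0 kcal/mol at ωB97M-V/def2-TZVP. The blind forecast of 30.0 kcal/mol for the barrier in electronic energy above the minimum at the reactant end of the path at ωB97M-V/def2-TZVP//B3LYP-D3(BJ)/def2-SVP in the gas phase proved 10.0 kcal/mol too high.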